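`[CH2:8]=[S+:1][O-:4].C[C:7](C)=[CH:3]c1ccncc1`

Five atoms make up the ring that matters here: C8, S1 and O4 on one partner, C3 and C7 on the other. Here is the step as drawn: `[CH2:8]=[S+:1][O-:4].C[C:7](C)=[CH:3]c1ccncc1>>C[C:7]1(C)[CH2:8][S:1][O:4][C@H:3]1c1ccncc1`. As drawn, from left to right, this step is a 1,3-dipolar cycloaddition of a sulfine (a thiocarbonyl oxide) to an alkene. The sulfine is `[CH2:8]=[S+:1][O-:4]`, a three-atom unit with a formal positive charge on S1, a formal negative charge on O4 and a methylene end at C8. The alkene is `C[C:7](C)=[CH:3]c1ccncc1`: C7 carries two methyl groups, and C3 carries one hydrogen and the pyridine ring. The product is `C[C:7]1(C)[CH2:8][S:1][O:4][C@H:3]1c1ccncc1`, and reading round its ring gives C7, C8, S1, O4, C3 and back to C7. It holds no formal charges.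

Two bonds form, C8-C7 and O4-C3. On the drawing C8-S1 drops to a single bond, and C7-C3 drops to a single bond as well. S1-O4 is drawn single on both sides of the arrow. C7 ends up bearing four carbons: the two methyl groups, C8 and C3. C3 ends up bearing O4, C7, the pyridine ring and its hydrogen, and the product is drawn with a defined configuration there. The pyridine ring keeps its bonds as drawn, and no atom leaves.

For the numbers below, barriers are counted from the complex of the two partners; unless something else is named they are given in electronic energy, in the gas phase, at B3LYP-D3(BJ)/def2-SVP. Likewise, by bond order is meant the Wiberg bond order in the IAO basis.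

Take C8-C7 and O4-C3, the two bonds to be made; in the calculation, at 2% of the stretch of the path in which the bonds change the electronic energy at B3LYP-D3(BJ)/def2-SVP in the gas phase is 11.1 kcal/mol above the complex of the two partners, with C8-C7 at 2.64 Å (bond order 0.07), O4-C3 at 2.63 Å (0.05).

Where does the transition state lie? The transition state lies at 35% of the stretch of the path in which the bonds change, and judged by how far the bond changes have come, the transition state is early. How high is it? The calculation gives a barrier of 19.4 kcal/mol in electronic energy above the complex of the two partners at B3LYP-D3(BJ)/def2-SVP in the gas phase, beside a barrier of 28.6 kcal/mol in electronic energy above the complex of the two partners at ωB97M-V/def2-TZVP//B3LYP-D3(BJ)/def2-SVP in the gas phase.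

Which of the two new bonds has come further at the transition state? C8-C7 is further along than O4-C3 at the transition state. Do C8-C7 and O4-C3 change together or one after the other? Along the path O4-C3 lags behind C8-C7. C8-C7 is half changed at 38% of the stretch of the path in which the bonds change, and O4-C3 is half changed at 62% of that stretch. Along the path the bonds change in one stage.

Turning back to C8-C7 and O4-C3, at 98% of the stretch of the path in which the bonds change the electronic energy at B3LYP-D3(BJ)/def2-SVP in the gas phase is 19.8 kcal/mol below the complex of the two partners, with C8-C7 at 1.56 Å (bond order 0.97), O4-C3 at 1.58 Å (0.86). At 98% of that stretch the path is not yet at its end: the energy there lies 15.2 kcal/mol above the minimum at the product end of the path. The step comes out with a reaction energy of -35.0 kcal/mol in electronic energy between the minima at the two ends of the path at B3LYP-D3(BJ)/def2-SVP in the gas phase. The def2-SVP basis is too small for the bonds of oxidised sulfur. This step's reaction energy is better taken from ωB97M-V/def2-TZVP, which on the same geometries gives -29.9 kcal/mol.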